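`C1N[C@@H:13]([CH:12]=[O:6])[C@H:14]1[OH:10]>>C(N[CH:13]=[CH:12][OH:6])[CH:14]=[O:10]` is the first reaction and `C[C:9]12CN[CH:5]1[N:1]=[CH:7]2>>C[C:9]1=[CH:7][N:1]=[CH:5]NC1` is the second reaction. When the azetidine that carries a formyl and a hydroxyl group opens with its hydrogen moving from oxygen to oxygen, and the bicyclic imine opens at the bond its two rings share, how far does the gap between the two barriers move from electronic energy to free energy?

Notes on the first reaction, read straight off the drawing. The reactant `C1N[C@@H:13]([CH:12]=[O:6])[C@H:14]1[OH:10]` is a saturated ring of four atoms: a methylene carbon, a nitrogen that carries one hydrogen, C13 and C14. C13 bears a formyl group, carbon C12 doubly bonded to oxygen O6. C14, the ring neighbour of C13, bears a hydroxyl group, oxygen O10 with hydrogen H10. Two bonds break: O10-H10 breaks and C14-C13 breaks. One bond forms: O6-H10 forms. Three other bonds change their order as drawn: O10-C14 rises to a double bond, C13-C12 rises to a double bond, C12-O6 drops to a single bond. Trace H10, O10, C14, C13, C12, O6 and back to H10: the reacting atoms form a ring of six at the transition state. The product `C(N[CH:13]=[CH:12][OH:6])[CH:14]=[O:10]` is an open chain. At one end sits a new aldehyde, C14 doubly bonded to O10. Then come the methylene carbon and the nitrogen, both untouched. At the other end sits an enol, with C13 and C12 doubly bonded and O6 carrying the former H10. The four-atom ring is gone, the old formyl group is gone, and the hydroxyl hydrogen has changed from one oxygen to the other.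

Now the second reaction. The reactant `C[C:9]12CN[CH:5]1[N:1]=[CH:7]2` is bicyclic: two rings of four atoms share the bond between C9 and C5. One ring runs from C9 through a methylene carbon and a nitrogen with one hydrogen to C5. The other ring runs from C9 to C5, to N1, to C7, and holds an imine, N1 doubly bonded to C7. C9 also carries a methyl group and has no hydrogen of its own. One bond breaks: C9-C5 breaks. No bond forms. Around it, C9-C7 rises to a double bond, C7-N1 drops to a single bond, C5-N1 rises to a double bond. The reacting atoms C9, C5, N1 and C7 form a ring of four at the transition state. The product `C[C:9]1=[CH:7][N:1]=[CH:5]NC1` is a single ring of six atoms: C9, C7, N1, C5, the nitrogen with its hydrogen, the methylene carbon. It holds two double bonds, one between C9 and C7 and one between N1 and C5, joined by the single bond from C7 to N1. The methyl group still sits on C9.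

Side by side. Both reactants hold a saturated four-atom ring with one nitrogen in it, and in each a carbon-carbon bond of that ring is cut while the double bonds next to the cut are redrawn. The differences are many. One molecule has two oxygens and one nitrogen and ends as a chain; the other has two nitrogens, no oxygen, and ends as a ring. The bonds to hydrogen can be counted off the drawings. The reactant of the first reaction has seven: two on the methylene carbon, one each on the nitrogen, C13, C12, C14 and O10. The reactant of the second reaction has eight: three on the methyl group, two on the methylene carbon, one each on the saturated nitrogen, C5 and C7.

On the hydrogen question, in the first reaction a hydrogen is among the atoms whose bonds form or break, in the second reaction none is; both start from one molecule and end as one.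

Each barrier is counted from the minimum at the reactant end of the path; all stand at ωB97M-V/def2-TZVP on geometries from B3LYP-D3(BJ)/def2-SVP in the gas phase. Zero-point and thermal terms come from a frequency calculation at B3LYP-D3(BJ)/def2-SVP, at 298.15 K. The barrier of the first reaction, kind by kind, in kcal/mol: 25.9 (electronic energy), 23.1 (with zero-point energy), 22.6 (enthalpy), 23.8 (free energy, harmonic, 1 atm), 23.6 (free energy, low modes after Grimme, 1 M). For the second reaction, in kcal/mol: 25.3 in electronic energy, 23.8 with zero-point energy, 23.9 as an enthalpy, 23.6 as a free energy (harmonic, 1 atm), 23.6 as a free energy (low modes after Grimme, 1 M). A move of the standard state from 1 atm to 1 M changes neither free-energy barrier: one species goes in and one saddle point comes out in each reaction. The low modes' treatment after Grimme moves the first reaction's barrier by about -0.1 and the second's by about +0.1 kcal/mol in the last step, apart from the standard state.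

For the azetidine aldehyde and the bicyclic imine side by side, zero-point energy shifts the first reaction's barrier by -2.8 and the second reaction's by -1.5 kcal/mol; 1.3 kcal/mol lies between the two steps, and the lower one is the first reaction's. Counting off the bonds to hydrogen, above 2,500 cm-1 the first reaction has seven modes in the reactant and six at the saddle point, the second eight and eight; in both the first count equals the number of bonds to hydrogen atoms. H10 is the one hydrogen that changes partner: O10-H10 breaks, O6-H10 forms. In the computed split, of the two zero-point steps the modes above 2,500 cm-1 give -5.0 in the first reaction and -0.1 kcal/mol in the second, 4.9 kcal/mol apart, the lower in the first reaction; all other modes together give +2.2 in the first and -1.4 kcal/mol in the second. Across pairs built like the present one, the zero-point step is the lower where a hydrogen is among the atoms whose bonds form or break, as in 79 of 100 pairs of this kind. The modes above 2,500 cm-1 are the stretches of the bonds to hydrogen; in the first reaction the hydrogen whose bond breaks has no such stretch at the saddle point, and that stretch's zero-point energy comes off the barrier. Placing the azetidine aldehyde beside its own kind, among the 445 reactions from one molecule, where a hydrogen goes from oxygen to oxygen, the zero-point step has a median of -3.3 and its first and last tenth at -4.4 and -1.8 kcal/mol: the first reaction's, -2.8 kcal/mol, lies between these two tenths. With the bicyclic imine handled likewise, -1.5 kcal/mol is the second reaction's zero-point step; the 2,894 reactions from one molecule with no hydrogen among the atoms whose bonds form or break, whose changing bonds close a ring of four, have a median of -1.9, with the first tenth at -3.3 and the last at -0.8 kcal/mol: it lies between the two tenths. Back to the opening question on the two ring openings: the first reaction's barrier less the second's is +0.6 kcal/mol in electronic energy and 0.0 kcal/mol in free energy (low modes after Grimme, 1 M): the gap moves by no more than 1.0 kcal/mol.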